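`O=C([C+]([CH:9]=[CH2:5])[CH:8]=[CH2:3])C(F)(F)F`

The bond C5-C3 has to be made, and C5-C9 and C8-C3 each drop to a single bond, in `O=C([C+]([CH:9]=[CH2:5])[CH:8]=[CH2:3])C(F)(F)F>>O=C(C1=[CH:8][CH2:3][CH2:5][CH+:9]1)C(F)(F)F`: what does this step do to its atoms, and what barrier does it have?

As drawn, from left to right, this step is a 4 pi electrocyclic ring closure of a pentadienyl cation.

The reactant `[CH2:5]=[CH:9][C+]([CH:8]=[CH2:3])C(=O)C(F)(F)F` is an open-chain cation built on a chain of five carbons. The middle carbon of that chain carries no label and bears the formal positive charge. It is bonded to C8, to C9 and to the carbonyl carbon of a trifluoroacetyl group. One vinyl arm is C8 double-bonded to C3, and the other is C9 double-bonded to C5. C8 and C9 each bear one hydrogen. C3 and C5 are methylene ends with two hydrogens each, and they stand four bonds apart along the chain.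

The new bond C5-C3 closes the chain into a ring. No carbon-carbon bond breaks in this step. The trifluoroacetyl group has no bond that changes as drawn: its carbonyl group and its three carbon-fluorine bonds stand alike on both sides, and it stays on the same carbon.

The product `O=C(C1=[CH:8][CH2:3][CH2:5][CH+:9]1)C(F)(F)F` is a cyclic cation with a five-membered ring made up of the unlabelled carbon, C8, C3, C5 and C9. In it C3 and C5 are methylene groups bonded to each other, C8 bears a double bond to the unlabelled carbon, and C9 bears one hydrogen and the formal positive charge. Reactant and product are isomers, each with one positive charge.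

Barriers from the reactant at its lowest located minimum, in electronic energy, in the gas phase, on geometries optimised at B3LYP-D3(BJ)/def2-SVP.

This step's barrier reads 6.4 kcal/mol at B3LYP-D3(BJ)/def2-SVP and 4.3 kcal/mol at ωB97M-V/def2-TZVP, a move by -2.1 kcal/mol.

That move has a median of -2.1 kcal/mol in its class (87 steps computed alike) and runs from -4.3 kcal/mol to -0.3 kcal/mol in eight of ten: this step lies inside that span.

For a next step of this class computed alike: add the class's median to the barrier at B3LYP-D3(BJ)/def2-SVP and allow for 2.2 kcal/mol: in eight of ten or more of these steps the sum lay that near the barrier at ωB97M-V/def2-TZVP.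

For this step too the sum came within the allowance: 4.3 kcal/mol, 0.0 kcal/mol from its barrier at ωB97M-V/def2-TZVP; taken as it is, the barrier at B3LYP-D3(BJ)/def2-SVP misses that at ωB97M-V/def2-TZVP by 2.1 kcal/mol; this step is one of the 87 steps counted.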